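One group changes, and I start there. The alkene is `C=COC(C)=O` in the acetoxy member and `C=CC` in the methyl member. Its partner is `C/[N:6]=[N+:8](\C)[N-:4]C(=O)C(F)(F)F` in each case. I write out the acetoxy step: `C/[N:6]=[N+:8](\C)[N-:4]C(=O)C(F)(F)F.CC(=O)O[CH:1]=[CH2:7]>>CC(=O)O[C@H:1]1[N:6](C)[N:8](C)[N:4](C(=O)C(F)(F)F)[CH2:7]1`. The methyl step is drawn the same way: `C/[N:6]=[N+:8](\C)[N-:4]C(=O)C(F)(F)F.C[CH:1]=[CH2:7]>>C[N:6]1[N:8](C)[N:4](C(=O)C(F)(F)F)[CH2:7][C@@H:1]1C`.

Now I read the atoms. The partner is a chain of three nitrogens. N6 carries a methyl group, N8 in the middle carries a methyl group and the formal plus charge, and N4 carries the trifluoroacetyl group and the formal minus charge. Two bonds form: N6-C1 and N4-C7. C1-C7 drops to a single bond, and N6-N8 drops to a single bond. The product holds a ring of five atoms: C1, N6, N8, N4 and C7.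

Where does the change sit? The acetoxy or methyl group stands directly on C1, an atom that gains a bond. C7 is a methylene end in each alkene. That gives me my questions. What does the swap do to the barrier? Which new bond has come further in each member? What charge sits on C1? I leave these open and take them in turn.

The barrier comes before anything else, and I fix my terms for it. Energies are given in electronic energy at ωB97M-V/def2-TZVP//B3LYP-D3(BJ)/def2-SVP in the gas phase, unless something else is named, and a barrier is counted from the separated molecules. On the barrier itself, going from the methyl member to the acetoxy member lowers the barrier in electronic energy above the separated molecules at ωB97M-V/def2-TZVP//B3LYP-D3(BJ)/def2-SVP in the gas phase by 1.6 kcal/mol, from 10.8 kcal/mol to 9.2 kcal/mol.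

Next I look inside each transition state. In each member the reacting atoms form a ring of five atoms, exo. I need one more convention here: by bond order is meant the Wiberg bond order in the IAO basis, by charge the IAO charge, at B3LYP-D3(BJ)/def2-SVP. I begin with N6-C1, the bond at the carbon that carries the group, and set it beside N4-C7. In the methyl member, N6-C1 and N4-C7 are about equally far along at the transition state of the methyl member. For the other member I ask the same thing, and at the transition state of the acetoxy member, N4-C7 and N6-C1 are about equally far along. As for the position on the path, the transition state is early in both members.

I compare the two members across the remaining atoms and bonds. Here the two members are about the same in the mean share of their change in bond order that the two forming bonds have made, the charge on N6, the charge on N4, the charge on C7 and the synchronicity, all at the transition state.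

That leaves C1, the atom with the group on it. In the calculation, the charge on C1 at the transition state of the methyl member, -0.10 e, is more negative than that at the transition state of the acetoxy member, 0.07 e.

Where does each step end? The ring closes to `CC(=O)O[C@@H]1CN(C(=O)C(F)(F)F)N(C)N1C` in the acetoxy member and to `C[C@H]1CN(C(=O)C(F)(F)F)N(C)N1C` in the methyl member. For these two products, the reaction energy in electronic energy between the separate, relaxed molecules of the two sides at ωB97M-V/def2-TZVP//B3LYP-D3(BJ)/def2-SVP in the gas phase for the acetoxy member, -49.0 kcal/mol, is lower than that for the methyl member, -45.6 kcal/mol.

I take one last look at the two barriers. Computed on the geometries' own footing, the barrier in electronic energy above the separated molecules at B3LYP-D3(BJ)/def2-SVP in the gas phase for the acetoxy member, 1.2 kcal/mol, is lower than that for the methyl member, 3.8 kcal/mol.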